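Notes on `COCc1cccc[n:5]1.C=CC[CH2:6][Br:1]>>C=CC[CH2:6][n+:5]1ccccc1COC.[Br-:1]`.

First look at the structures: the forecaster reasoned that N5 would attack C6 from the back and eject the bromide. The step drawn here, read from left to right, is a Menshutkin-type alkylation of an azine at nitrogen by an alkyl halide. Partner A is `COCc1cccc[n:5]1`, which bears N5, and partner B is `C=CC[CH2:6][Br:1]`, which bears Br1 and C6.

Reading the drawing first. Partner A is built on a six-membered ring holding one nitrogen. That nitrogen is N5, and a methoxymethyl group stands on the ring carbon next to it. Partner B is an open chain with a terminal double bond at one end and Br1 at the other. C6 is the methylene end that carries Br1, and one further methylene lies between C6 and the double bond. N5-C6 forms and C6-Br1 breaks. Both reactants are neutral; the product side has a positively charged ring nitrogen and a free bromide anion.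

Back to the forecast. The forecaster judged C6 to be an unactivated primary carbon. It reasoned that the double bond would give C6 no direct conjugative help. The methoxymethyl arm was thought to neither speed nor strongly hinder the attack. The forecaster reasoned that the carbon-bromine bond would have to stretch before the nitrogen lone pair could engage. It expected a barrier typical of a pyridine nitrogen attacking a primary bromide in a polar solvent. The forecaster pictured a transition state with the carbon-bromine bond stretched and the forming bond still long. It argued that the ion pair on the product side would be comparatively high in electronic energy. The forecaster concluded that the transition state would be central.

Now the calculation, geometry to start with. The breaking bond goes in with C6-Br1 at 2.00 Å at the reactant end of the path, and the saddle point has C6-Br1 at 2.50 Å at the transition state. The forecast of 2.45 Å for C6-Br1 was 0.05 Å too short, which counts as a hit.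

Next the forming bond, which ends the path with N5-C6 at 1.49 Å at the product end of the path, while the saddle point has N5-C6 at 2.25 Å at the transition state. The forecast of 2.15 Å for N5-C6 was 0.10 Å too short, which counts as a hit.

The motion across the saddle point belongs to one mode, with a single imaginary frequency of 404i cm-1. N5-C6 makes up 52% of the stretching of the two forming and breaking bonds in the imaginary mode, and C6-Br1 makes up 48% of the stretching of the two forming and breaking bonds in the imaginary mode.

How far have the bonds come at that point? The charges are IAO charges and the bond orders are of Wiberg's kind, in the IAO basis, at B3LYP-D3(BJ)/ma-def2-SVP (with p functions on hydrogen). The optimised structure has a bond order of 0.28 for N5-C6 at the transition state and a bond order of 0.49 for C6-Br1. N5-C6 stands at 30% of its change in bond order, and C6-Br1 stands at 49% of its change in bond order. The two forming and breaking bonds have made 39% of their change in bond order on average. The blind forecast that the transition state would be central does not hold: the transition state is early.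

Then the charges, atom by atom. N5 starts with a charge of -0.34 e on N5 at the reactant end of the path and reaches a charge of -0.22 e on N5 at the transition state. Br1 starts with a charge of -0.15 e on Br1 at the reactant end of the path and reaches a charge of -0.62 e on Br1 at the transition state. Between the molecules, partner A has given up 0.22 e of charge at the transition state, and partner B has taken up 0.22 e of charge at the transition state.

Last, the energies. Unless something else is named, an energy here is an electronic energy at ωB97M-V/def2-TZVP on geometries from B3LYP-D3(BJ)/ma-def2-SVP (with p functions on hydrogen) in a conductor-like polarizable continuum model of acetonitrile, and a barrier is counted from the separated molecules; the geometries were optimised in that medium too. For the step as a whole, the calculation arrives at a reaction energy in electronic energy between the separate, relaxed molecules of the two sides at ωB97M-V/def2-TZVP//B3LYP-D3(BJ)/ma-def2-SVP (with p functions on hydrogen) in a conductor-like polarizable continuum model of acetonitrile that comes to -16.5 kcal/mol. At this level, and taken as separate ions, the product side lies lower than the forecast of a comparatively high-energy ion pair suggested.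

What does it cost to reach the saddle point? Looking at each partner, the electronic distortion energy of partner A at B3LYP-D3(BJ)/ma-def2-SVP (with p functions on hydrogen) in a conductor-like polarizable continuum model of acetonitrile, 0.2 kcal/mol, is smaller than that of partner B, 21.0 kcal/mol. The 0.2 kcal/mol of electronic energy to distort partner A, the 21.0 kcal/mol of electronic energy to distort partner B and the electronic interaction energy of -10.0 kcal/mol between them add up to the barrier of 11.2 kcal/mol in electronic energy above the separated molecules at B3LYP-D3(BJ)/ma-def2-SVP (with p functions on hydrogen) in a conductor-like polarizable continuum model of acetonitrile.

The height of the step itself is a barrier in electronic energy above the separated molecules at ωB97M-V/def2-TZVP//B3LYP-D3(BJ)/ma-def2-SVP (with p functions on hydrogen) in a conductor-like polarizable continuum model of acetonitrile that comes to 17.2 kcal/mol. The blind forecast of 22.0 kcal/mol for the barrier in electronic energy above the separated molecules at ωB97M-V/def2-TZVP//B3LYP-D3(BJ)/ma-def2-SVP (with p functions on hydrogen) in a conductor-like polarizable continuum model of acetonitrile was 4.8 kcal/mol too high.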